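I read the drawing before anything else. The dipole is `C/[N+:8]([CH2-:6])=[CH:3]/[C:9](C)=[O:5]`. I see a bare methylene end at C6, a methyl group on N8, and an acetyl group on C3, joined through C9. That dipole stays the same in both members. One alkene is `CC(=O)N[CH:10]=[CH2:2]`: C2 is a bare methylene end, and C10 carries the acetamido group through its nitrogen. The other alkene is `C[CH:10]=[CH2:2]`: C2 is again a bare methylene end, and C10 carries a methyl group. The one change sits directly on C10, an atom that gains a bond.

I write the acetamido reaction out: `C/[N+:8]([CH2-:6])=[CH:3]/[C:9](C)=[O:5].CC(=O)N[CH:10]=[CH2:2]>>CC(=O)N[C@@H:10]1[CH2:6][N:8](C)[C@H:3]([C:9](C)=[O:5])[CH2:2]1`. The methyl reaction has the same labels, except that the oxygen has none: `C/[N+:8]([CH2-:6])=[CH:3]/[C:9](C)=O.C[CH:10]=[CH2:2]>>C[N:8]1[CH2:6][C@@H:10](C)[CH2:2][C@H:3]1[C:9](C)=O`. Two bonds form, C3-C2 and C6-C10. C2-C10 and C3-N8 drop to single bonds. The product `CC(=O)N[C@H]1C[C@@H](C(C)=O)N(C)C1` holds a five-membered ring with one nitrogen in it.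

What would the change do? The forecaster reasoned that the acetyl group would pull electron density out of the dipole and make C3 the electrophilic end, probably a mistaken choice of end, since the acetyl group stabilizes negative charge at C3 and should leave C6 the more electrophilic. From that choice it reasoned that the push of charge from the alkene toward the dipole at C2 would govern the reaction. The forecaster argued that the acetamido nitrogen would donate its lone pair into the double bond and make C2 strongly nucleophilic. A methyl group should donate only weakly. The forecaster expected the nitrogen to stabilize positive character at C10, and a methyl group would do that less well. The forecaster concluded that the acetamido member would have the lower barrier, and it guessed the size of the gap too.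

Unless something else is named, an energy here is an electronic energy at ωB97M-V/def2-TZVP on geometries from B3LYP-D3(BJ)/def2-SVP in the gas phase and a barrier is counted from the separated molecules. As to the order of the two members, the blind forecast that the acetamido member would have the lower barrier holds: the barrier in electronic energy above the separated molecules at ωB97M-V/def2-TZVP//B3LYP-D3(BJ)/def2-SVP in the gas phase for the acetamido member, 4.8 kcal/mol, is lower than that for the methyl member, 5.9 kcal/mol. The blind forecast of 3.0 kcal/mol for the gap by which the acetamido member would lie below the other, both barriers taken in electronic energy above the separated molecules at ωB97M-V/def2-TZVP//B3LYP-D3(BJ)/def2-SVP in the gas phase, came out 1.9 kcal/mol too large, which counts as a hit. I set the two members side by side and commit to the figure: the barrier in electronic energy above the separated molecules at ωB97M-V/def2-TZVP//B3LYP-D3(BJ)/def2-SVP in the gas phase of the acetamido member lies 1.1 kcal/mol below that of the methyl member.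

Now each transition state in turn. The calculation has the acetamido one exo and the methyl one exo, each with the C9 carbonyl group s-cis to the reacting C3-N8 double bond. The bond orders are of Wiberg's kind, in the IAO basis, at B3LYP-D3(BJ)/def2-SVP.

The group sits on C10. The bond I ask about next is C6-C10. How far has it come in each member? The share of its change in bond order that C6-C10 has made at the transition state of the methyl member, 36%, is smaller than that at the transition state of the acetamido member, 42%.

Then I turn to the other forming bond, C3-C2, and to how evenly the pair changes. The two members are about the same in the mean share of their change in bond order that the two forming bonds have made, the share of its change in bond order that C3-C2 has made and the synchronicity, all at the transition state. I place both saddle points on the path: the transition state is early in both members.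

Where does the step end? The reaction energy in electronic energy between the separate, relaxed molecules of the two sides at ωB97M-V/def2-TZVP//B3LYP-D3(BJ)/def2-SVP in the gas phase for the acetamido member, -54.4 kcal/mol, is higher than that for the methyl member, -56.9 kcal/mol.

One more look at the two barriers. The barrier in electronic energy above the separated molecules at B3LYP-D3(BJ)/def2-SVP in the gas phase for the methyl member, 2.0 kcal/mol, and that for the acetamido member, 1.5 kcal/mol, are about the same.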